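In `C[B:8](C)[CH2:2]/[CH:3]=[CH:6]\C(F)(F)F` the boron atom B8 carries two methyl groups and sits on the methylene carbon C2. C2 is joined to C3, which carries one hydrogen, and C3 is double-bonded to C6, which carries the trifluoromethyl group. B8 and that group stand at opposite ends of a three-carbon chain.

What has changed in `C[B:8](C)[C@@H:6](C(F)(F)F)[CH:3]=[CH2:2]`? Boron now sits on C6, beside the trifluoromethyl group, and C2 has become the end of a vinyl group. C6 carries four different groups there: hydrogen, trifluoromethyl, the dimethylboryl group and the vinyl group.

Which bonds must change to get there? B8-C6 forms and B8-C2 breaks. C2-C3 rises to a double bond and C3-C6 drops to a single bond. As drawn, from left to right, this step is a 1,3-borotropic shift of an allylboron compound.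

Where do the structures of this step come from? The saddle point and the minima on both sides were optimised at B3LYP-D3(BJ)/def2-SVP in the gas phase. PBE0-D3(BJ)/def2-SVP and ωB97M-V/def2-TZVP enter as single points on those structures.

That leaves three questions open. What does each of the other two levels do to the barrier for this saddle point? How high is the barrier at each level? What energy lies between the two sides of the step? What follows is electronic energy at B3LYP-D3(BJ)/def2-SVP in the gas phase wherever nothing else is named, with each barrier counted from the reactant at its lowest located minimum.

Take the first question, with the level that keeps the basis set and changes the functional. Going from B3LYP-D3(BJ)/def2-SVP to PBE0-D3(BJ)/def2-SVP//B3LYP-D3(BJ)/def2-SVP, in electronic energy in the gas phase, lowers the barrier, counted from the reactant at its lowest located minimum, by 5.2 kcal/mol.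

The remaining level carries a different functional and a different basis set. Going from B3LYP-D3(BJ)/def2-SVP to ωB97M-V/def2-TZVP//B3LYP-D3(BJ)/def2-SVP, in electronic energy in the gas phase, lowers the barrier, counted from the reactant at its lowest located minimum, by 1.8 kcal/mol.

How high, then, does the saddle point stand above the allylic reactant? On the geometries optimised at B3LYP-D3(BJ)/def2-SVP, the saddle point's and those of the minima on both sides, the barrier in electronic energy above the reactant at its lowest located minimum in the gas phase comes to 18.2 kcal/mol at B3LYP-D3(BJ)/def2-SVP, 13.0 kcal/mol at PBE0-D3(BJ)/def2-SVP and 16.4 kcal/mol at ωB97M-V/def2-TZVP.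

Now the two ends of the step, with boron on C2 and with boron on C6. The step comes with a reaction energy of -0.9 kcal/mol in electronic energy between the separate, relaxed molecules of the two sides at B3LYP-D3(BJ)/def2-SVP in the gas phase. Beside that stands a reaction energy of -0.9 kcal/mol in electronic energy between the separate, relaxed molecules of the two sides at PBE0-D3(BJ)/def2-SVP//B3LYP-D3(BJ)/def2-SVP in the gas phase. The third value is a reaction energy of -1.4 kcal/mol in electronic energy between the separate, relaxed molecules of the two sides at ωB97M-V/def2-TZVP//B3LYP-D3(BJ)/def2-SVP in the gas phase.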